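The question is what the barrier of `CC(C)O/C=[C:4]1\[CH2:7][C:8](=O)[O:5]1>>CC(C)OC=[C:4]=[CH2:7].O=[C:8]=[O:5]` is, and how many numbers that word can stand for.

The reactant holds a four-membered ring. Its members are C4, C7, C8 and O5: C4 carries the exocyclic double bond to the carbon with the isopropoxy group, C7 is the ring methylene, C8 is the carbonyl carbon, and O5 is the ring oxygen between C8 and C4. The products show that C7-C8 and O5-C4 break, while C7-C4 rises to a double bond and C8-O5 rises to a double bond. As drawn, from left to right, this step is a loss of carbon dioxide from a 4-alkylidene beta-lactone to an allene. How high does the saddle point stand over the reactant, and how far does that figure move with the kind of energy, the level and the medium?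

Energies are given in electronic energy at ωB97M-V/def2-TZVP//B3LYP-D3(BJ)/def2-SVP in the gas phase and a barrier is counted from the reactant at its lowest located minimum, unless something else is named. In the calculation, the answer begins with a 51.3 kcal/mol barrier in electronic energy above the reactant at its lowest located minimum at ωB97M-V/def2-TZVP//B3LYP-D3(BJ)/def2-SVP in the gas phase. Next in line comes a 48.6 kcal/mol barrier in electronic energy with zero-point energy above the reactant at its lowest located minimum at ωB97M-V/def2-TZVP//B3LYP-D3(BJ)/def2-SVP in the gas phase. The enthalpy version of the same saddle point is a 49.0 kcal/mol barrier in enthalpy above the reactant at its lowest located minimum at ωB97M-V/def2-TZVP//B3LYP-D3(BJ)/def2-SVP in the gas phase. Free energy appears as a 48.3 kcal/mol barrier in free energy (harmonic, 1 atm) above the reactant at its lowest located minimum at ωB97M-V/def2-TZVP//B3LYP-D3(BJ)/def2-SVP in the gas phase. The treatment of low modes turns this into a 48.2 kcal/mol barrier in free energy (low modes after Grimme, 1 atm) above the reactant at its lowest located minimum at ωB97M-V/def2-TZVP//B3LYP-D3(BJ)/def2-SVP in the gas phase. The standard state of a free energy for a dissolved species is the reference concentration to which each species is referred. On that footing the two free energies stand as a 48.3 kcal/mol barrier in free energy (harmonic, 1 M) above the reactant at its lowest located minimum at ωB97M-V/def2-TZVP//B3LYP-D3(BJ)/def2-SVP in the gas phase and a 48.2 kcal/mol barrier in free energy (low modes after Grimme, 1 M) above the reactant at its lowest located minimum at ωB97M-V/def2-TZVP//B3LYP-D3(BJ)/def2-SVP in the gas phase.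

Now the level. Side by side, one set of structures, the saddle point and the minima on both sides as optimised at B3LYP-D3(BJ)/def2-SVP, gives a barrier in electronic energy above the reactant at its lowest located minimum in the gas phase of 47.4 kcal/mol at B3LYP-D3(BJ)/def2-SVP, 51.7 kcal/mol at M06-2X/6-311+G(d,p), 52.7 kcal/mol at PBE0-D3(BJ)/def2-SVP, 50.0 kcal/mol at PBE0-D3(BJ)/def2-TZVP and 51.3 kcal/mol at ωB97M-V/def2-TZVP. Taken against the geometry's own level, from B3LYP-D3(BJ)/def2-SVP to M06-2X/6-311+G(d,p)//B3LYP-D3(BJ)/def2-SVP the barrier, counted from the reactant at its lowest located minimum, rises by 4.3 kcal/mol; both barriers are in electronic energy in the gas phase. In the same way, from B3LYP-D3(BJ)/def2-SVP to PBE0-D3(BJ)/def2-SVP//B3LYP-D3(BJ)/def2-SVP the barrier, counted from the reactant at its lowest located minimum, rises by 5.3 kcal/mol; both barriers are in electronic energy in the gas phase, and from B3LYP-D3(BJ)/def2-SVP to PBE0-D3(BJ)/def2-TZVP//B3LYP-D3(BJ)/def2-SVP the barrier, counted from the reactant at its lowest located minimum, rises by 2.6 kcal/mol; both barriers are in electronic energy in the gas phase.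

Continuum models come last. Turning to the medium, going from the gas phase to a conductor-like polarizable continuum model of acetonitrile at B3LYP-D3(BJ)/def2-SVP, in electronic energy, lowers the barrier, counted from the reactant at its lowest located minimum, by 1.3 kcal/mol. Next, going from the gas phase to the SMD (solvation model based on density) continuum model of acetonitrile at B3LYP-D3(BJ)/def2-SVP, in electronic energy, moves the barrier, counted from the reactant at its lowest located minimum, by 0.6 kcal/mol: the two values count as about the same. For the remaining two models, going from the gas phase to a conductor-like polarizable continuum model of toluene at B3LYP-D3(BJ)/def2-SVP, in electronic energy, moves the barrier, counted from the reactant at its lowest located minimum, by 0.6 kcal/mol: the two values count as about the same, and going from the gas phase to the SMD (solvation model based on density) continuum model of toluene at B3LYP-D3(BJ)/def2-SVP, in electronic energy, moves the barrier, counted from the reactant at its lowest located minimum, by 0.0 kcal/mol: the two values count as about the same.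

Where does the step lead? The step has a -5.5 kcal/mol reaction energy in electronic energy between the minima at the two ends of the path at B3LYP-D3(BJ)/def2-SVP in the gas phase. It also has a -3.9 kcal/mol reaction energy in electronic energy between the minima at the two ends of the path at ωB97M-V/def2-TZVP//B3LYP-D3(BJ)/def2-SVP in the gas phase.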